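Start with the drawing: `C/[CH:9]=[CH:8]\[CH2:6][O:5]/[CH:4]=[CH:2]/c1ccc(Br)cc1>>C[C@H:9]([CH:8]=[CH2:6])[C@@H:2](c1ccc(Br)cc1)[CH:4]=[O:5]`. C2 carries the para-bromophenyl group and C9 carries the methyl group, so each end of the chain has a substituent on it. C6 is a methylene bonded to O5, and O5 is also bonded to C4, the alkene carbon next to C2.

Reading across to the product, the new bond C2-C9 forms and joins the two substituted carbons, while O5-C6 breaks. C4-O5 rises to a double bond, giving the aldehyde. C6-C8 rises to a double bond, leaving a terminal alkene. C2-C4 drops to a single bond, and so does C8-C9. Both C2 and C9 are drawn as stereocentres in the product. As drawn, from left to right, this step is a Claisen-type [3,3]-sigmatropic rearrangement of an allyl vinyl or allyl aryl ether, sulfide or amine.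

The saddle point and the minima on both sides were optimised at B3LYP-D3(BJ)/def2-SVP. At the saddle point the reacting atoms form a ring of six atoms, in a chair. The other two levels here are single points on those same structures.

Before planning anything around this step, I want answers to two questions. How high is the barrier, and how much does that number change with the level chosen? And where does the product lie against the reactant?

The setting, unless another is named: electronic energy, B3LYP-D3(BJ)/def2-SVP, the gas phase, with a barrier measured from the reactant at its lowest located minimum.

Take the shifts before the barriers. From B3LYP-D3(BJ)/def2-SVP to B3LYP/def2-SVP//B3LYP-D3(BJ)/def2-SVP the barrier, counted from the reactant at its lowest located minimum, rises by 6.2 kcal/mol; both barriers are in electronic energy in the gas phase. Turning to the other single-point level, from B3LYP-D3(BJ)/def2-SVP to ωB97X-D/def2-SVP//B3LYP-D3(BJ)/def2-SVP the barrier, counted from the reactant at its lowest located minimum, rises by 7.6 kcal/mol; both barriers are in electronic energy in the gas phase.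

Now the barriers themselves. The step has to clear a 24.8 kcal/mol barrier in electronic energy above the reactant at its lowest located minimum at B3LYP-D3(BJ)/def2-SVP in the gas phase. Next comes a 31.0 kcal/mol barrier in electronic energy above the reactant at its lowest located minimum at B3LYP/def2-SVP//B3LYP-D3(BJ)/def2-SVP in the gas phase. The last entry is a 32.4 kcal/mol barrier in electronic energy above the reactant at its lowest located minimum at ωB97X-D/def2-SVP//B3LYP-D3(BJ)/def2-SVP in the gas phase.

That leaves the second question, the product against the reactant. The step comes with a reaction energy that comes to -10.5 kcal/mol in electronic energy between the reactant and the product, each at its lowest located minimum at B3LYP-D3(BJ)/def2-SVP in the gas phase. Next stands a reaction energy that comes to -5.8 kcal/mol in electronic energy between the reactant and the product, each at its lowest located minimum at B3LYP/def2-SVP//B3LYP-D3(BJ)/def2-SVP in the gas phase. The last entry is a reaction energy that comes to -13.4 kcal/mol in electronic energy between the reactant and the product, each at its lowest located minimum at ωB97X-D/def2-SVP//B3LYP-D3(BJ)/def2-SVP in the gas phase.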